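Groups first, as drawn in `C/[C:3](=[CH:9]/[C:8](C(F)(F)F)=[O:7])[O:6][C:2](=O)C1OCCO1>>C[C:3](/[CH:9]=[C:8](/C(F)(F)F)[O:7][C:2](=O)C1OCCO1)=[O:6]`: a methyl group sits on C3, a trifluoromethyl group sits on C8, and a ring carbon sits on C2.

As drawn, from left to right, this step is a 1,5-shift of an acyl group between the two oxygens of an enol ester of a 1,3-dicarbonyl compound.

Now the reactant, atom by atom. C3 is an alkene carbon: it bears the methyl group and the ester oxygen O6, and it has a double bond to C9. C9 bears one hydrogen and a single bond to C8. C8 is a ketone carbon, with a double bond to O7 and the trifluoromethyl group as its other substituent. O6 links C3 to C2, the carbonyl carbon of the ester. Besides O6, C2 bears its own carbonyl oxygen, which has no label and keeps its double bond in the product, and the ring carbon.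

The ring is five-membered: two oxygens flank the carbon attached to the acyl group, and two methylene carbons complete it. It stands outside the list of changing bonds. As drawn, O6 and C8 lie on the same side of the double bond between C3 and C9. The chain O6, C3, C9, C8, O7 connects the two oxygens of the shift.

At C2, O7-C2 forms and O6-C2 breaks. In the chain, C3-O6 rises to a double bond and C9-C3 drops to a single bond, which makes C3 the carbonyl carbon of a methyl ketone. C8-C9 rises to a double bond and O7-C8 drops to a single bond, which leaves C8 bearing the trifluoromethyl group and the new ester oxygen O7. As drawn, C3 and O7 lie on the same side of the new double bond.

Both barriers count from the reactant at its lowest located minimum, at B3LYP-D3(BJ)/def2-SVP, with geometries and harmonic frequencies of that level, as an ideal gas at 298.15 K and 1 atm; in this class one molecule passes through the saddle point. The Gibbs free energy of activation is the electronic barrier plus the changes in zero-point energy and thermal enthalpy, plus the entropy term, which is minus the temperature times the change in entropy. A correction of +0.1 kcal/mol leads from 10.6 kcal/mol in electronic energy to 10.7 kcal/mol in free energy. One molecule keeps its translation and nearly all its rotation: the entropy term alone comes to +1.2 kcal/mol. 213 reactions counted for the class: a median correction of +0.7 kcal/mol, four in five between -0.2 kcal/mol and +1.6 kcal/mol; here it lies inside that range. What to try on a further reaction of the class: add 0.7 kcal/mol, allow a margin of 0.9 kcal/mol; at least four cases in five stayed inside that. Here: 10.6 kcal/mol plus 0.7 kcal/mol makes 11.3 kcal/mol, against 10.7 kcal/mol computed: 0.6 kcal/mol apart, inside the margin.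

How often such an estimate holds was counted on some computed cases of the class; for further cases it may hold less often.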